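`C/[CH:8]=[C:4](/C)[CH:5]=[C:6](N)N`

Student: How far does the barrier of this ring closure depend on the level at which it is evaluated?

Tutor: Begin with the ring in which the bonds change: at the saddle point the reacting atoms C8, C4, C5 and C6 form a ring of four atoms. Now read the open chain `C/[CH:8]=[C:4](/C)[CH:5]=[C:6](N)N` along that sequence. C8 carries a methyl group and is drawn with a double bond to C4, which carries a methyl group of its own. C4 is joined by a single bond to C5, and C5 has a double bond to C6, the carbon that bears the two amino groups. In `C[CH:8]1[C:6](N)(N)[CH:5]=[C:4]1C` the two ends of this chain are joined. The bond C6-C8 forms. The bond C6-C5 drops to a single bond, C4-C5 rises to a double bond, and C4-C8 drops to a single bond. The whole step is `C/[CH:8]=[C:4](/C)[CH:5]=[C:6](N)N>>C[CH:8]1[C:6](N)(N)[CH:5]=[C:4]1C`.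

The saddle point and the minima on both sides of it were optimised at B3LYP-D3(BJ)/def2-SVP in the gas phase, and every other level is a single point on those structures. Two questions are open. How high is the barrier at each of the levels? And what separates each of them from the geometry's own level?

A convention comes before any energy: unless something else is named, an energy here is an electronic energy at B3LYP-D3(BJ)/def2-SVP in the gas phase, and a barrier is counted from the minimum at the reactant end of the path.

For the climb from the open chain, the geometry's own level yields a 46.7 kcal/mol barrier in electronic energy above the minimum at the reactant end of the path at B3LYP-D3(BJ)/def2-SVP in the gas phase. With the dispersion term left out, the calculation finds a 47.2 kcal/mol barrier in electronic energy above the minimum at the reactant end of the path at B3LYP/def2-SVP//B3LYP-D3(BJ)/def2-SVP in the gas phase. Next comes a 50.0 kcal/mol barrier in electronic energy above the minimum at the reactant end of the path at M06-2X/def2-TZVP//B3LYP-D3(BJ)/def2-SVP in the gas phase. The remaining level puts the saddle point at a 48.1 kcal/mol barrier in electronic energy above the minimum at the reactant end of the path at ωB97M-V/def2-TZVP//B3LYP-D3(BJ)/def2-SVP in the gas phase.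

The reaction energies deserve a paragraph of their own. Between open chain and closed ring there is an 18.7 kcal/mol reaction energy in electronic energy between the minima at the two ends of the path at B3LYP-D3(BJ)/def2-SVP in the gas phase. The same pair of minima shows an 18.6 kcal/mol reaction energy in electronic energy between the minima at the two ends of the path at B3LYP/def2-SVP//B3LYP-D3(BJ)/def2-SVP in the gas phase. Then comes a 16.5 kcal/mol reaction energy in electronic energy between the minima at the two ends of the path at M06-2X/def2-TZVP//B3LYP-D3(BJ)/def2-SVP in the gas phase, and finally a 13.8 kcal/mol reaction energy in electronic energy between the minima at the two ends of the path at ωB97M-V/def2-TZVP//B3LYP-D3(BJ)/def2-SVP in the gas phase.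

Now the shifts against the geometry's own level, in the same order. As for the dispersion term, at B3LYP-D3(BJ)/def2-SVP, in electronic energy, the D3(BJ) dispersion term moves the barrier, counted from the minimum at the reactant end of the path, by 0.5 kcal/mol, which counts as about the same. In electronic energy in the gas phase, the change from B3LYP-D3(BJ)/def2-SVP to M06-2X/def2-TZVP//B3LYP-D3(BJ)/def2-SVP raises the barrier, counted from the minimum at the reactant end of the path, by 3.3 kcal/mol. In electronic energy in the gas phase, the change from B3LYP-D3(BJ)/def2-SVP to ωB97M-V/def2-TZVP//B3LYP-D3(BJ)/def2-SVP raises the barrier, counted from the minimum at the reactant end of the path, by 1.4 kcal/mol.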